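`CC(=O)c1cccc(-[c:5]2[n:2][s:1][c:8](=O)[o:6]2)c1>>CC(=O)c1cccc([C:5]#[N+:2][S-:1])c1.O=[C:8]=[O:6]`

`O=[c:8]1[o:6][c:5](-c2cccc(Oc3ccccc3)c2)[n:2][s:1]1>>O=[C:8]=[O:6].c1ccc(Oc2cccc([C:5]#[N+:2][S-:1])c2)cc1`

The two reactions drawn here belong to one class: read from left to right, each is a loss of carbon dioxide from a 1,3,4-oxathiazol-2-one to a nitrile sulfide.

A single group separates the two structures: the acetyl member carries an acetyl group on its benzene ring, and the phenoxy member carries, at the same position, a phenoxy group, an oxygen atom linking a second benzene ring. The molecules are otherwise built alike. A five-membered ring of S1, N2, C5, O6 and C8 is joined to the benzene ring through C5. Within this ring, C5 is double-bonded to N2 and singly bonded to O6, N2 is bonded to S1, and C8 stands between S1 and O6 and bears a carbonyl oxygen outside the ring. The changed group stands meta to the benzene carbon that bears C5. It sits on no atom that gains or loses a bond and on no neighbour of one: the benzene carbon bearing it lies three bonds from C5. In both members the same two bonds break, C5-O6 and S1-C8, and none forms. C5-N2 is drawn as a triple bond in the product, and C8-O6 rises to a double bond. The products are carbon dioxide, made up of C8, O6 and the carbonyl oxygen, and a nitrile sulfide with the chain C5, N2, S1, a positive charge on N2 and a negative charge on S1; the acetyl or phenoxy group stays in its place on the benzene ring.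

Gaps of 1.0 kcal/mol or less are left uncalled; no structure is optimised anew in the solvent model: the geometries are the gas-phase ones; either member's barrier starts from the reactant at its lowest located minimum; all barriers here are electronic energies from one level, B3LYP-D3(BJ)/def2-SVP.

In the gas phase, the acetyl member has a barrier of 34.7 kcal/mol and the phenoxy member one of 33.5 kcal/mol; the phenoxy member's is the lower by 1.2 kcal/mol.

The acetyl member comes to a barrier of 34.0 kcal/mol in a conductor-like polarizable continuum model of toluene, the phenoxy member to one of 33.0 kcal/mol; at 1.0 kcal/mol apart the two are too close to call.

Going from the gas phase to the conductor-like model of toluene, the barrier of the acetyl member moves by -0.7 kcal/mol, that of the phenoxy member by -0.5 kcal/mol: the gap (the phenoxy member's barrier less the acetyl member's) goes from -1.2 kcal/mol to -1.0 kcal/mol and so moves by 0.2 kcal/mol.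

Over 189 counted pairs, made of 157 reactions of this class, a barrier's move has a median size of 0.5 kcal/mol, a gap's move one of 0.3 kcal/mol, and eight of ten gaps move by no more than 0.6 kcal/mol; of the 73 pairs whose gap is called in the gas phase, the order in the conductor-like model of toluene is the same in 63, the reverse in none and too close to call in 10; this pair is among those counted.

For a further pair of this class, the gap in the conductor-like model of toluene is usually found within 0.6 kcal/mol of the gap in the gas phase; the barriers themselves move somewhat further: 0.5 kcal/mol in the median against 0.3 kcal/mol, less than twice as far; what is counted is what the change of medium does to a pair's gap, not the error of the continuum model.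

Here the gap moves by 0.2 kcal/mol, which is within the allowance of 0.6 kcal/mol; the phenoxy member has the lower barrier in the gas phase; in the conductor-like model of toluene the two are too close to call.

How often such an estimate holds was counted on some computed cases of the class; for further cases it may hold less often.

B3LYP-D3(BJ)/def2-SVP puts the gas-phase barriers too low: on the same geometries ωB97M-V/def2-TZVP gives 42.3 kcal/mol for the acetyl member and 41.1 kcal/mol for the phenoxy member.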